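In `O=[C:3]1[CH:4]=[C:6](C(F)(F)F)[C@@H:2]1c1ccoc1>>O=[C:3]=[CH:4]/[C:6](C(F)(F)F)=[CH:2]\c1ccoc1`, a trifluoromethyl group sits on C6 and a furan ring on C2, and the carbonyl carbon C3 stands next to C2. As drawn, from left to right, this step is an electrocyclic ring opening of a cyclobutenone to a vinylketene.

The reactant has a four-membered ring that runs C3, C4, C6, C2 and back to C3. C3 carries the ketone oxygen. C4 bears one hydrogen and a double bond to C6. C2 also bears one hydrogen and is the one stereocentre of the reactant. The furan is joined to C2 through a furan carbon that has no bond to the furan oxygen, and the furan ring is drawn the same on both sides of the arrow. The trifluoromethyl group also stays as drawn, on C6.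

One bond breaks: C3-C2, the ring bond between the carbonyl carbon and the carbon that bears the furan. The four-membered ring opens there. Three other bonds change in the same step. C3-C4 rises to a double bond. C6-C2 rises to a double bond. C4-C6 drops to a single bond.

The product is an open chain with two new double bonds. C3 now bears only the oxygen and C4, a carbon with double bonds on both sides, and this is the ketene end of the molecule. C2 now bears its hydrogen, the furan ring and the new double bond to C6, and it is no longer a stereocentre. As drawn, C4 and the furan ring stand cis across that new double bond.

On geometries from B3LYP-D3(BJ)/def2-SVP throughout: electronic energies in the gas phase, with barriers from the minimum at the reactant end of the path. This step's barrier is 25.7 kcal/mol at B3LYP-D3(BJ)/def2-SVP and 29.7 kcal/mol at ωB97M-V/def2-TZVP: it moves by +4.0 kcal/mol. Eight of ten of the 91 steps of its class computed alike show a move between +2.9 kcal/mol and +5.2 kcal/mol, with a median of +4.1 kcal/mol: this step lies inside that span. In eight of ten or more of these steps the class's median, added to the barrier at B3LYP-D3(BJ)/def2-SVP, gave the barrier at ωB97M-V/def2-TZVP to within 1.2 kcal/mol: on a next step of the class computed alike allow for that much. On this step itself 25.7 kcal/mol with the median added gives 29.8 kcal/mol, 0.1 kcal/mol from the 29.7 kcal/mol at ωB97M-V/def2-TZVP: within that allowance.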